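What could the forecaster see, and what was hidden from it? It saw the two reactants, `C#[C:9][CH:6](C)[OH:2]` and `N=[C:1]=[NH:7]`, the two products, `C[CH:6]=[O:2]` and `[H]/N=[C:1](\[C:9]#C)[NH2:7]`, and the list of bonds that change. It saw no length, no bond order and no energy of the saddle point.

The drawn structures say this much to anyone. The hydroxyl hydrogen H2 sits on O2 in the alcohol and on N7 in the amidine product. The ethynyl carbon C9 is bonded to C6 in the alcohol and to C1 in the product. So C1-C9 forms and N7-H2 forms, while C6-C9 breaks and O2-H2 breaks. The reacting atoms C1, N7, H2, O2, C6 and C9 form a ring of six atoms at the transition state.

How did the forecaster get from there to a barrier? The forecaster reasoned that the ethynyl carbon has no pi bond to shift (in fact it does have pi bonds, though the drawn step leaves them in place) and would have to be handed over as a sigma-bound group. It expected the cleavage at C6 to be costly. The forecaster thought that a basic nitrogen and an electrophilic central carbon would help, and it expected the assembled ring to take something off the height. What of the geometry? The forecaster expected the hydrogen to be largely delivered to N7 at the saddle point, with a length to suit. It expected the new carbon-carbon contact to be stretched well beyond a normal bond. The forecaster pictured a hydrogen almost handed over and a carbon in the middle of its transfer, and it judged that the transition state would be central overall.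

The energies are electronic energies at B3LYP-D3/TZVP in the gas phase, each side as the set optimised it, each molecule on its own: the energies and the saddle point come from the RGD1 data set, which assigned the saddle point to this reaction with a trained classifier and reports no path followed from it at a DFT level. Ours are the bond orders (Wiberg, IAO basis) and the IAO charges, at B3LYP-D3(BJ)/def2-SVP on the set's geometries.

What has to be known about the carbon transfer is the distance between the ethynyl carbon and its new partner. The optimised saddle point has C1-C9 measuring 1.66 Å at the transition state, and the forecast of 2.10 Å for C1-C9 came out 0.44 Å too long. The bond that gives the carbon up belongs beside it: the same structure shows C6-C9 measuring 1.74 Å.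

Where is the hydrogen? The geometry shows N7-H2 measuring 1.41 Å. On that length, the forecast of 1.10 Å for N7-H2 came out 0.31 Å too short. Its old bond is the counterpart, with O2-H2 measuring 1.10 Å.

Lengths of unlike bonds are hard to set side by side, which is what the bond orders are for. The bond order of C1-C9 at the transition state, 0.71, is larger than that of N7-H2, 0.35. Of the two breaking bonds, the bond order of C6-C9 at the transition state, 0.66, is larger than that of O2-H2, 0.53. Expressed as shares of each bond's change: C1-C9 has made 68% of its change in bond order at the transition state, and N7-H2 has made 38% of its change in bond order. For the breaking pair, C6-C9 has made 36% of its change in bond order, and O2-H2 has made 38% of its change in bond order. C1-C9 is further along than N7-H2 at the transition state.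

How even is the whole ring, then? On average the four forming and breaking bonds stand at 45% of their change in bond order at the transition state, and the bond orders yield a synchronicity of 0.83 at the transition state. As to where the saddle point lies between the two sides, the blind forecast that the transition state would be central holds: the transition state is central.

The energies remain. Between the two sides the data set has a reaction energy of -8.2 kcal/mol. The way back meets a reverse barrier above the separate products that comes to 50.1 kcal/mol. How high is the forward climb? The calculation finds a 41.9 kcal/mol barrier above the separate reactants; the blind forecast of 40.0 kcal/mol for the barrier came out 1.9 kcal/mol too low, which counts as a hit. A second calculation, at the more reliable ωB97M-V/def2-TZVP//B3LYP-D3(BJ)/def2-SVP and with each molecule at its lowest located minimum, gives this step a forward barrier of 49.4 kcal/mol.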